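`[CH:9]#[N+:5][NH-:8].CCCC[C:7]#[CH:6]`

Five atoms make up the ring in which the bonds change: C9, N5 and N8 from one molecule, C6 and C7 from the other, in `[CH:9]#[N+:5][NH-:8].CCCC[C:7]#[CH:6]>>CCCC[c:7]1[nH:8][n:5][cH:9][cH:6]1`. As drawn, from left to right, this step is a 1,3-dipolar cycloaddition of a nitrile imine to an alkyne. Read the drawing closely before trusting any figure. In `[CH:9]#[N+:5][NH-:8]`, C9 is tied to N5 by a triple bond, N5 carries the positive formal charge and N8 the negative one. In `[CH:6]#[C:7]CCCC`, C6 and C7 share a triple bond; C6 is the terminal carbon and a butyl chain is attached to C7. Two bonds form, C9-C6 and N8-C7, and the ring that closes is `CCCC[c:7]1[cH:6][cH:9][n:5][nH:8]1`, with the butyl chain on C7 and the N-H bond on the neighbouring N8.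

What does "the barrier" of this saddle point refer to? Which energy is meant, counted from where, and by which method? How far does the figure move when the method changes, and when the medium changes? One convention has to be fixed ahead of any answer: what follows is electronic energy at ωB97M-V/def2-TZVP on geometries from B3LYP-D3(BJ)/def2-SVP in the gas phase, with each barrier counted from the separated molecules, wherever nothing else is named. For the climb to the saddle point, the calculation finds a barrier that comes to 9.7 kcal/mol in electronic energy above the separated molecules at ωB97M-V/def2-TZVP//B3LYP-D3(BJ)/def2-SVP in the gas phase.

Is that one figure safe to quote alone? Keep the optimised structures and swap the method. On the geometries optimised at B3LYP-D3(BJ)/def2-SVP, the saddle point's and those of the minima on both sides, the barrier in electronic energy above the separated molecules in the gas phase comes to 6.7 kcal/mol at B3LYP-D3(BJ)/def2-SVP, 6.2 kcal/mol at PBE0-D3(BJ)/def2-SVP, 9.3 kcal/mol at ωB97X-D/def2-SVP, 11.4 kcal/mol at ωB97X-D/def2-TZVP and 9.7 kcal/mol at ωB97M-V/def2-TZVP. What does each change amount to, measured against the method that supplied the geometries? Take them one by one. Set against B3LYP-D3(BJ)/def2-SVP, PBE0-D3(BJ)/def2-SVP//B3LYP-D3(BJ)/def2-SVP moves the barrier, counted from the separated molecules, by 0.5 kcal/mol: the two values count as about the same; both barriers are in electronic energy in the gas phase. A second comparison puts the same question to another functional: set against B3LYP-D3(BJ)/def2-SVP, ωB97X-D/def2-SVP//B3LYP-D3(BJ)/def2-SVP raises the barrier, counted from the separated molecules, by 2.6 kcal/mol; both barriers are in electronic energy in the gas phase. The third changes the basis as well: set against B3LYP-D3(BJ)/def2-SVP, ωB97X-D/def2-TZVP//B3LYP-D3(BJ)/def2-SVP raises the barrier, counted from the separated molecules, by 4.7 kcal/mol; both barriers are in electronic energy in the gas phase.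

The medium remains to be tested. Does a continuum move the barrier, and does the answer depend on the model and the solvent? The first solvent, with one model, gives this result: at B3LYP-D3(BJ)/def2-SVP, in electronic energy, a conductor-like polarizable continuum model of acetonitrile in place of the gas phase raises the barrier, counted from the separated molecules, by 2.5 kcal/mol. With its other model, at B3LYP-D3(BJ)/def2-SVP, in electronic energy, the SMD (solvation model based on density) continuum model of acetonitrile in place of the gas phase raises the barrier, counted from the separated molecules, by 1.5 kcal/mol. For the second solvent, at B3LYP-D3(BJ)/def2-SVP, in electronic energy, a conductor-like polarizable continuum model of toluene in place of the gas phase raises the barrier, counted from the separated molecules, by 1.4 kcal/mol. With the remaining model, at B3LYP-D3(BJ)/def2-SVP, in electronic energy, the SMD (solvation model based on density) continuum model of toluene in place of the gas phase moves the barrier, counted from the separated molecules, by 0.5 kcal/mol: the two values count as about the same.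

Where does the step lead? The step has a reaction energy that comes to -102.7 kcal/mol in electronic energy between the minima at the two ends of the path at B3LYP-D3(BJ)/def2-SVP in the gas phase. The calculation reaches a reaction energy that comes to -105.5 kcal/mol in electronic energy between the minima at the two ends of the path at ωB97M-V/def2-TZVP//B3LYP-D3(BJ)/def2-SVP in the gas phase.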